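`F[C:7][F:5].FC(F)(F)OC[C:9]#[CH:1]`

Two fluorine atoms sit on C7, one hydrogen sits on C1 and a methylene group sits on C9 in the reaction as drawn: `F[C:7][F:5].FC(F)(F)OC[C:9]#[CH:1]>>FC(F)(F)OC[C:9]1=[CH:1][C@:7]1(F)[F:5]`. The step drawn here, read from left to right, is an addition of a singlet carbene to an alkyne (a cyclopropene forms).

What is the carbene? The carbene `F[C:7][F:5]` is a single carbon, C7, with two fluorine atoms, one of them labelled F5. C7 has two bonds as drawn, both to fluorine, and it carries no hydrogen.

What is the alkyne? The alkyne `FC(F)(F)OC[C:9]#[CH:1]` has a chain of three carbons. C1 is the terminal carbon of the triple bond and C9 is the internal one. Each of these two atoms has one further bond: C1 to its hydrogen and C9 to the methylene carbon.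

What lies beyond the methylene group? Its carbon bears an oxygen atom, and that oxygen bears a trifluoromethyl group. This whole chain stands unaltered in the product as drawn. Between C9 and the trifluoromethyl group there are the methylene carbon and the oxygen atom.

Which bonds change? Two bonds form, C7-C1 and C7-C9, and both start from the same carbon. No bond breaks as drawn. F5-C7 is a single bond on both sides of the drawn reaction.

What is new in the product? The product `FC(F)(F)OC[C:9]1=[CH:1][C:7]1(F)[F:5]` holds a three-membered ring. Its members are C1, C7 and C9. C1-C9, a triple bond in the alkyne, is a double bond within that ring. C7 now bears two ring bonds and two fluorine atoms, C1 bears its hydrogen, and C9 bears the methylene group.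

Geometries from B3LYP-D3(BJ)/def2-SVP; on them electronic energies in the gas phase, barriers from the separated molecules. This step's barrier reads 6.7 kcal/mol at B3LYP/def2-SVP and 3.0 kcal/mol at B3LYP-D3(BJ)/def2-SVP, a move by -3.7 kcal/mol. Over 30 steps of the class, computed alike, that change has a median of -4.9 kcal/mol; its middle eight tenths run from -5.3 kcal/mol to -4.3 kcal/mol: this step lies over the upper end of that span. A next step of this class computed alike: its barrier at B3LYP/def2-SVP plus the class's median, give or take 0.6 kcal/mol, is what to expect at B3LYP-D3(BJ)/def2-SVP: it held in eight of ten or more of these steps. For this step the sum did not come within the allowance: 1.8 kcal/mol, 1.2 kcal/mol from its barrier at B3LYP-D3(BJ)/def2-SVP; taken as it is, the barrier at B3LYP/def2-SVP misses that at B3LYP-D3(BJ)/def2-SVP by 3.7 kcal/mol; this step is itself among the 30 steps counted.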